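In `C[C:8]1(C)[N:3]=[N:9][C:2](C#N)(C#N)[S:5]1>>C[C:8](C)=[S+:5][C-:2](C#N)C#N.[N:3]#[N:9]`, the bonds that have to be broken are C8-N3 and N9-C2. The step drawn here, read from left to right, is a loss of dinitrogen from a 2,5-dihydro-1,3,4-thiadiazole to a reactive thiocarbonyl ylide, which goes on to a thiirane in the Barton-Kellogg olefination. The reactant is a five-membered ring of two carbons, two nitrogens and one sulfur, and it is the one molecule on the left-hand side. Both of the bonds to be broken end at a ring carbon that bears two substituents: C8 carries two methyl groups, and C2 carries two cyano groups. N3 and N9 stand next to each other in the ring, and the drawing joins them by a double bond. With C8-N3 and N9-C2 gone, these two nitrogens make up a molecule of their own, dinitrogen, in which N3-N9 is drawn as a triple bond. No new bond appears between atoms that are unbonded in the reactant. The other product, the ylide, is an open chain with sulfur in its middle, and in it C8-S5 rises to a double bond. S5 carries a formal positive charge there and C2 a formal negative charge. These two formal charges cancel, and the ylide is neutral overall, as are the reactant and dinitrogen. In this class one molecule becomes two; for both reaction energies the reactant side's energy is taken off the product side's: a difference between the separate, relaxed molecules of the two sides; energies, geometries and harmonic frequencies alike come from B3LYP-D3(BJ)/def2-SVP, gas phase. In electronic energy the reaction energy is -15.2 kcal/mol, with zero-point energy -18.5 kcal/mol: this step's correction comes to -3.3 kcal/mol. Every vibration keeps some energy even at absolute zero, its zero-point energy; two molecules made from one have fewer vibrations together than the one had. Leaving the class aside and counting all 8,144 computed steps in which one molecule becomes two, none larger than 24 non-hydrogen atoms, -3.8 kcal/mol is the median correction, and from -5.0 kcal/mol to -2.4 kcal/mol lie four in five; a step of an unknown class can go by this: take 3.8 kcal/mol off its electronic reaction energy, give or take 1.4 kcal/mol. Within the class, over 31 counted steps, the correction has its median at -4.5 kcal/mol; -5.0 kcal/mol to -4.2 kcal/mol holds four of five; the step told here stands over that range. The reaction energy with zero-point energy of a further step of this class is estimated by its electronic reaction energy less 4.5 kcal/mol, the margin being 0.5 kcal/mol, that range's farthest reach from its median; a margin here is on the correction alone, not on the reaction energy's own accuracy. On this step the coarser rule gives -19.0 kcal/mol against -18.5 kcal/mol computed: 0.5 kcal/mol apart, inside the coarser rule's margin of 1.4 kcal/mol. The class's rule on this step: -15.2 kcal/mol less 4.5 kcal/mol gives -19.7 kcal/mol, 1.2 kcal/mol from the computed -18.5 kcal/mol, outside the class's margin of 0.5 kcal/mol; of the two the rule by the count of molecules lands nearer. This step's electronic reaction energy is better taken from ωB97M-V/def2-TZVP, which on the same geometries gives -17.8 kcal/mol.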